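`n1cnc(NS(=O)(=O)c2ccc([O:5][c:2]3[c:1](-[c:10]4[c:3](ccc([cH:9]4)F)[F:6])[cH:8]c(cc3)F)c(C#N)c2)s1`

The bond I watch is C1-C10, the link between a pair of benzene rings. No bond forms or breaks along the way, and the rings only turn about this link. Here is the molecule: `n1cnc(NS(=O)(=O)c2ccc([O:5][c:2]3[c:1](-[c:10]4[c:3](ccc([cH:9]4)F)[F:6])[cH:8]c(cc3)F)c(C#N)c2)s1`. The energies and coordinates come from OrbMol v2 (a neural network potential). I start with the atoms that flank the link. Around C1-C10, C2 bears an ether oxygen, C8 bears a hydrogen, C3 bears a fluorine and C9 bears a hydrogen. A further fluorine sits on each ring, on the carbon beside C8 and on the carbon beside C9. Out past O5 hangs another benzene ring. It carries a cyano group on the carbon beside the one bearing O5. Opposite O5 it carries a sulfonamide, whose nitrogen holds a thiadiazole ring. I picture that whole tail riding along during the turn. The step is a biaryl-type turn through the plane. Which edges meet as the rings go through? At the transition state C2 faces C9 and C8 faces C3. How far does the turn run? The twist about C1-C10 runs from about 60° through 7° in the transition state to about 60°. The dihedral angle C2-C1-C10-C3 is 174° at the transition state. How tight do the contacts get on each side? Where C2 passes C9, O5···H9 closes to 2.11 Å at the saddle. Where C8 passes C3, the nearest approach is H8···F6 at 1.97 Å. What happens to the link itself, and to the angle at C10? At the saddle point C1-C10 stands at 1.50 Å; it is 1.49 Å at the start and 1.48 Å at the end. The angle C1-C10-C3 runs from 121° at the start to 124° at the transition state and to 121° at the end. The potential was trained to match ωB97M-V/def2-TZVPD. What does the passage cost, and where does it finish? Gas-phase electronic energy is meant, measured from the first minimum, unless noted. The climb takes a 12.2 kcal/mol barrier in electronic energy. A single starting conformer stands behind the barrier. I also note a free energy barrier of 12.9 kcal/mol at 298 K (low modes after Grimme), and I write down 10.2 kcal/mol in electronic energy for the reverse step. The step ends 2.0 kcal/mol above its start in electronic energy. In free energy at 298 K the end lies at 1.9 kcal/mol against the start. Only this passage was computed, not the one that brings C2 past C3.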